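Student: My notes give several numbers for the barrier of one step, so which one is the barrier?

Tutor: Let us begin with the drawing: `c1(cc2c(c(n1)C)nc(-c1ccncc1)n[n:7]2)C.C[CH2:4][Br:8]>>[CH2:4]([n+:7]1nc(-c2ccncc2)nc2c(nc(C)cc12)C)C.[Br-:8]`. Look at the two reacting atoms. N7 is a ring nitrogen whose ring neighbours are a second ring nitrogen and a ring-fusion carbon, and in the substrate it carries no substituent. C4 is the methylene carbon of the bromoethane, bonded to a methyl group and to Br8. In the product N7 bears the ethyl group and a formal positive charge, and Br8 is a bromide anion. So N7-C4 forms and C4-Br8 breaks.

The step is a halide displacement at carbon by a pyridine-type nitrogen.

How high is the saddle point between these two sides? In which kind of energy is that height given, and from which zero is it counted? This one saddle point carries several numbers, each correct, so we take the questions one at a time.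

To have a first number to hold, we fix the convention: values are gas-phase electronic energy, measured from the separated molecules, unless noted. The source of the energies and structures is OrbMol v2 (a neural network potential). With that settled, this step carries a 31.0 kcal/mol barrier, in electronic energy, above the separate molecules. One initial conformer stands behind the barrier.

Now the kind of energy. The treatment of low modes after Grimme gives each vibration an entropy between that of a harmonic oscillator and that of a free rotor, closer to the rotor the softer the vibration, while zero-point energy and enthalpy stay harmonic. On the scale of free energy (Grimme's treatment of low modes, 298 K, 1 atm), the barrier from the separate molecules is 13.2 kcal/mol above its value in electronic energy. The step then carries a 44.2 kcal/mol barrier, in free energy, above the separated molecules.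

Now the zero. Two molecules can be counted apart, or as one pair held together at the reactant side, and that pair is a minimum of its own. Counting from the complex of both partners instead of the isolated molecules puts 3.2 kcal/mol on the electronic barrier. The same saddle point also carries a 34.2 kcal/mol barrier, in electronic energy, above the complex of the two partners. Beside it stands a 36.0 kcal/mol barrier, in free energy, above the complex of the two partners. The potential approximates ωB97M-V with def2-TZVPD.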